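`C[B@@H-:9](c1ccccc1)[N+:4](C)=[CH2:2]`

The boron atom B9 carries a methyl group, a phenyl group and the hydrogen H9, and it is bonded to N4. The nitrogen N4 carries a methyl group of its own and is double-bonded to the methylene carbon C2. The formal charges are minus on B9 and plus on N4. H9 on boron and C2 on nitrogen are both attached to the B9-N4 unit. The step is drawn as `C[B@@H-:9](c1ccccc1)[N+:4](C)=[CH2:2]>>C[B:9](c1ccccc1)[N:4](C)[CH3:2]`. The step drawn here, read from left to right, is a hydride shift from boron to carbon in the Lewis adduct of a borane and an imine. The step starts from the Lewis adduct of the borane and the imine, and the B-N bond stays; the saddle point and the path are computed here for that adduct alone, in the gas phase.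

As drawn, H9-C2 forms, B9-H9 breaks and C2-N4 drops to a single bond. The formal charges disappear from the product, and the C2 end becomes a methyl group on N4. How high is the saddle point between these two structures? How does that height vary with the kind of energy quoted, and with the point from which the count starts? Where does the step end?

For the numbers, unless the sentence names something else, read every energy as electronic energy at ωB97M-V/def2-TZVP on geometries from B3LYP-D3(BJ)/def2-SVP in the gas phase and every barrier as measured from the reactant at its lowest located minimum. The saddle point carries a 29.3 kcal/mol barrier in electronic energy above the reactant at its lowest located minimum at ωB97M-V/def2-TZVP//B3LYP-D3(BJ)/def2-SVP in the gas phase. With the zero-point term included, the same saddle point has a 27.9 kcal/mol barrier in electronic energy with zero-point energy above the reactant at its lowest located minimum at ωB97M-V/def2-TZVP//B3LYP-D3(BJ)/def2-SVP in the gas phase. The next kind of energy is enthalpy, which gives a 27.7 kcal/mol barrier in enthalpy above the reactant at its lowest located minimum at ωB97M-V/def2-TZVP//B3LYP-D3(BJ)/def2-SVP in the gas phase. The harmonic treatment of free energy gives a 28.3 kcal/mol barrier in free energy (harmonic, 1 atm) above the reactant at its lowest located minimum at ωB97M-V/def2-TZVP//B3LYP-D3(BJ)/def2-SVP in the gas phase. Treating the low modes after Grimme gives a 28.1 kcal/mol barrier in free energy (low modes after Grimme, 1 atm) above the reactant at its lowest located minimum at ωB97M-V/def2-TZVP//B3LYP-D3(BJ)/def2-SVP in the gas phase. A free energy also depends on its standard state. The standard state of a free energy for dissolved species is the fixed concentration to which each species is referred, in place of a fixed pressure. On that footing, the harmonic treatment gives a 28.3 kcal/mol barrier in free energy (harmonic, 1 M) above the reactant at its lowest located minimum at ωB97M-V/def2-TZVP//B3LYP-D3(BJ)/def2-SVP in the gas phase. The treatment after Grimme gives a 28.1 kcal/mol barrier in free energy (low modes after Grimme, 1 M) above the reactant at its lowest located minimum at ωB97M-V/def2-TZVP//B3LYP-D3(BJ)/def2-SVP in the gas phase.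

From where is the barrier counted? Each barrier quoted up to here has the reactant at its lowest located minimum as its zero. The minimum at the reactant end of the path is a starting point of its own, and counting from it the calculation finds a 28.8 kcal/mol barrier in electronic energy above the minimum at the reactant end of the path at ωB97M-V/def2-TZVP//B3LYP-D3(BJ)/def2-SVP in the gas phase.

Where does the step lead? The step shows a -32.6 kcal/mol reaction energy in electronic energy between the minima at the two ends of the path at ωB97M-V/def2-TZVP//B3LYP-D3(BJ)/def2-SVP in the gas phase. The step also has a -33.2 kcal/mol reaction energy in electronic energy between the minima at the two ends of the path at B3LYP-D3(BJ)/def2-SVP in the gas phase.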